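Every bond survives this step, and a single drawing serves for start and end alike.

`C(c1c[cH:6][c:3](cc1)[C:1](=[O:2])[NH:7][c:4]1[n:5](C(C)C)c2c(cc(cc2)N(C)C(=O)C2CCCCC2)n1)#N`

The moving part is C1-N7, the link from the carbonyl carbon to the nitrogen that carries H7. What kind of motion is that? The motion is a turn about the bond from carbon to nitrogen of an N-aryl amide. On the C1 side of the axis you find O2 and the cyanophenyl ring at C3; on the N7 side, you find H7 and the benzimidazole carbon C4, which sits between N5, with its isopropyl group, and the unsubstituted ring nitrogen. Where do the figures come from? Both energies and geometries were obtained with OrbMol v2, which is a neural network potential.

The forecaster read the axis as the partial double bond of the amide, which the motion had to break. The start looked like the ordinary trans secondary amide, with C4 beside O2, H7 pointing away from it and lying near the unsubstituted ring nitrogen, and a weak contact between an isopropyl hydrogen and O2 perhaps paying for some ring twist. The end looked like the cis amide, with H7 beside O2 and the benzimidazole pressed against the cyanophenyl ring, so the forecaster judged that both rings had to twist, lose conjugation and give up the contact near H7, leaving the end clearly higher than in a simple anilide. The barrier seemed lower than that of a plain alkyl amide, because the electron-poor ring at C4 also drew on the nitrogen's lone pair and weakened its donation into the carbonyl, while the benzoyl ring eased the carbonyl's demand further. The cyano group pulled the other way only modestly, and the gas phase gave no polar stabilisation of the start. At the saddle, the forecaster pictured the lone pair leaving the carbonyl and N7 pyramidalising, with C1-N7 stretching.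

What does the turn cost? The zero is the starting form, in gas-phase electronic energy, except where stated. The step takes a climb of 14.0 kcal/mol in electronic energy to the saddle point and carries a free energy barrier of 13.4 kcal/mol at 298 K (low modes after Grimme). A single initial conformer lies behind the barrier. The guess for the barrier in electronic energy, 15.0 kcal/mol, lay 1.0 kcal/mol too high.

And where does it end? The step ends 1.3 kcal/mol above its start in electronic energy, and the free energy of the step at 298 K comes to 1.8 kcal/mol. That leaves 12.7 kcal/mol in electronic energy for the reverse step. The forecast of 4.5 kcal/mol for the end minus the start in electronic energy came out 3.2 kcal/mol too high. The potential imitates ωB97M-V in def2-TZVPD.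

How do the two minima differ? The side of O2 is held by C4 in the first minimum and by H7 in the second minimum. The torsion angle O2-C1-N7-H7 goes from about -170° in the first minimum to 79° at the transition state and to about -5° in the second minimum. In the first minimum the torsion angle O2-C1-N7-C4 is about -20°, at the transition state -57°, in the second minimum about -155°. At the saddle point C4 and H7 straddle the carbonyl plane and lean toward O2.

What happens at the axis itself? In the first minimum C1-N7 is 1.38 Å, at the saddle point 1.45 Å, in the second minimum 1.39 Å. The guess for the axis at the saddle point, 1.44 Å, turned out 0.01 Å too short. C1-O2 runs from 1.21 Å through 1.20 Å in the transition structure to 1.21 Å. And the nitrogen? In the first minimum the sum of the three bond angles at N7 is 354°, at the transition state about 345°, in the second minimum 353°.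

What else moves? A turn about C4-N7 comes with the motion, and the tilt about C4-N7, counted from flat, is about 65° in the first minimum, about 35° at the transition state and about 40° in the second minimum. The guess that both rings would twist and lose conjugation did not hold for the benzimidazole, which ends less tilted than it starts. C1-C3 turns as well on the way; at the transition state the departure from flat about C1-C3 comes to about 10°; it is about 25° in the first minimum and about 35° in the second minimum.

Is this the only route? Just one of the two ways over the top was computed.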